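How far must one carbon-oxygen bond stretch before this small ring gives way, and what does the passage cost?

The step as drawn is `COC[C@@H:2]1[CH:8]=[C:9](C)[O:6]1>>COC/[CH:2]=[CH:8]\[C:9](C)=[O:6]`.

As drawn, from left to right, this step is a four-electron ring opening of a 2H-oxete.

What has to change? The reactant holds a four-membered ring of three carbons and one oxygen. O6-C2 breaks, and it is the only bond that breaks. No bond forms between atoms that were apart. The other changes lie within the ring's remaining skeleton: O6-C9 rises to a double bond, C8-C2 rises to a double bond, and C9-C8 drops to a single bond. The ring is gone in the product, an open chain with a ketone at one end.

Which groups sit on the reacting atoms? C2 carries a hydrogen and a methoxymethyl group, C8 carries a hydrogen, and C9 carries a methyl group. The methoxymethyl group keeps all its bonds as drawn.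

How long is the breaking bond at the top of the path? The reactant has O6-C2 measuring 1.48 Å at the reactant end of the path, and the optimised saddle point, with a single imaginary frequency of 737i cm-1, has O6-C2 measuring 2.02 Å at the transition state.

How far has each bond come there? Charges are IAO charges and bond orders are Wiberg bond orders in the IAO basis. The breaking bond shows a bond order of 0.48 for O6-C2 at the transition state, and O6-C2 has covered 50% of the way to its product bond order. The three bonds that stay in the molecule stand at a bond order of 1.35 for O6-C9, a bond order of 1.27 for C8-C2 and a bond order of 1.46 for C9-C8.

Where between reactant and product does this point lie? This is a central transition state.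

Does any intermediate interrupt the way? In the calculation, along the path the bonds change in one stage.

What happens to the charge at the two ends of the breaking bond? The carbon end has C2 with a charge of 0.10 e at the reactant end of the path and C2 with a charge of 0.10 e at the transition state. The oxygen end has O6 with a charge of -0.40 e at the reactant end of the path and O6 with a charge of -0.46 e at the transition state.

How high is the climb? Barriers are counted from the minimum at the reactant end of the path; unless something else is named they are given in free energy (low modes after Grimme, 1 atm), in the gas phase, at B3LYP-D3(BJ)/def2-SVP. In the calculation, on the geometries optimised at B3LYP-D3(BJ)/def2-SVP, the saddle point's and those of the minima on both sides, the barrier in free energy (low modes after Grimme, 1 atm) above the minimum at the reactant end of the path in the gas phase comes to 25.8 kcal/mol at B3LYP-D3(BJ)/def2-SVP, 32.7 kcal/mol at M06-2X/6-31G(d), 29.1 kcal/mol at PBE0-D3(BJ)/def2-TZVP and 30.0 kcal/mol at ωB97X-D/def2-TZVP.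

Where does the step end? The path closes at the open-chain ketone with a -24.0 kcal/mol reaction energy in free energy (low modes after Grimme, 1 atm) between the minima at the two ends of the path at B3LYP-D3(BJ)/def2-SVP in the gas phase.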